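`Cl/[CH:8]=[CH:4]/[CH:9]=[CH2:5].CNC(=O)[CH:1]=[CH2:6]`

Let us start with the ring of six atoms in which the bonds change at the saddle point: C1, C6, C5, C9, C4 and C8. We draw the chlorodiene `Cl/[CH:8]=[CH:4]/[CH:9]=[CH2:5]` on the left and the acrylamide `CNC(=O)[CH:1]=[CH2:6]` on the right. C8 carries the chlorine and C5 is the methylene end of the diene. C1 carries the amide group and C6 is the methylene end of the alkene. Two new bonds close the ring: C5-C6 forms and C8-C1 forms. Inside the diene, C5-C9 drops to a single bond and C4-C8 drops to a single bond, while C9-C4 rises to a double bond. In the alkene, C6-C1 drops to a single bond. What we get is the cyclohexene `CNC(=O)[C@H:1]1[C@H:8](Cl)[CH:4]=[CH:9][CH2:5][CH2:6]1`, with the chlorine and the amide group on neighbouring ring carbons. The diene reacts s-cis, and the saddle point we have is the exo one.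

Now we need energies, and for these a convention: the level is B3LYP-D3(BJ)/def2-SVP in the gas phase and the energies are given in electronic energy, unless something else is named; a barrier is counted from the separated molecules. The saddle point and the minima on both sides were optimised there; the two other levels are single points on those structures. How high is the barrier at the geometry's own level, and what do the two other levels make of it? What does each make of the reaction energy?

For the climb from diene and alkene to this saddle point, the barrier in electronic energy above the separated molecules in the gas phase, always with the saddle point and the minima on both sides as optimised at B3LYP-D3(BJ)/def2-SVP, comes to 8.0 kcal/mol at B3LYP-D3(BJ)/def2-SVP, 19.0 kcal/mol at B3LYP/6-31G(d) and 18.8 kcal/mol at B3LYP/def2-SVP.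

Next the reaction energies. With the geometry's own level the calculation finds a reaction energy of -48.0 kcal/mol in electronic energy between the separate, relaxed molecules of the two sides at B3LYP-D3(BJ)/def2-SVP in the gas phase. The first of the single points yields a reaction energy of -39.4 kcal/mol in electronic energy between the separate, relaxed molecules of the two sides at B3LYP/6-31G(d)//B3LYP-D3(BJ)/def2-SVP in the gas phase. From the other single point comes a reaction energy of -39.0 kcal/mol in electronic energy between the separate, relaxed molecules of the two sides at B3LYP/def2-SVP//B3LYP-D3(BJ)/def2-SVP in the gas phase.

We close with the shifts of the barrier, in the same order of levels. Set against B3LYP-D3(BJ)/def2-SVP, B3LYP/6-31G(d)//B3LYP-D3(BJ)/def2-SVP raises the barrier, counted from the separated molecules, by 11.0 kcal/mol, both in electronic energy in the gas phase. Set against B3LYP-D3(BJ)/def2-SVP, B3LYP/def2-SVP//B3LYP-D3(BJ)/def2-SVP raises the barrier, counted from the separated molecules, by 10.8 kcal/mol, both in electronic energy in the gas phase.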